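`C[BH-:3](C)[N+:6](C1CCC1)=[CH2:5]>>C[B:3](C)[N:6](C1CCC1)[CH3:5]`

`C[BH-:3](C)[N+:6](c1cccc(Cl)c1)=[CH2:5]>>C[B:3](C)[N:6](c1cccc(Cl)c1)[CH3:5]`

Each of the two reactions drawn here, read from left to right, is a hydride shift from boron to carbon in the Lewis adduct of a borane and an imine.

The single change between the two structures is the group on N6: a cyclobutyl ring in the cyclobutyl member, a 3-chlorophenyl ring in the 3-chlorophenyl member. The cyclobutyl group is a saturated four-membered carbon ring joined to N6 through one ring carbon. The 3-chlorophenyl group is a benzene ring joined to N6 through one ring carbon, with chlorine meta to that carbon. The rest is drawn alike in both members. N6 bears the changed group, the boron atom B3 and the methylene carbon C5, and a double bond joins it to C5. B3 bears two methyl groups and the hydrogen H3. The reactant has a formal positive charge on N6 and a formal negative charge on B3. In the same step, H3-C5 forms and B3-H3 breaks, while C5-N6 drops to a single bond. The changed group sits directly on N6, next to both C5 and B3, and none of its own bonds changes. In each product, N6 carries the changed group, a methyl group made up of C5 and the former H3, and B3 with its two methyl groups. The products carry no formal charges.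

At 1.0 kcal/mol or less a gap counts as too close to call; one set of geometries, from B3LYP-D3(BJ)/def2-SVP, serves both kinds of energy, and the harmonic frequencies come from there too; the level B3LYP-D3(BJ)/def2-SVP and the gas phase hold for every barrier here; for either member a barrier is the height above the reactant at its lowest located minimum; to get the zero-point-corrected energy, the harmonic vibrations' zero-point energy is added to the electronic energy.

For the cyclobutyl member the barrier in electronic energy is 27.5 kcal/mol, for the 3-chlorophenyl member it is 24.6 kcal/mol; the gap is 2.9 kcal/mol, and the lower barrier is the 3-chlorophenyl member's.

The barriers in the zero-point-corrected energy are 26.1 kcal/mol for the cyclobutyl member and 22.9 kcal/mol for the 3-chlorophenyl member, a gap of 3.2 kcal/mol with the 3-chlorophenyl member as the lower.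

The barriers move by -1.4 kcal/mol for the cyclobutyl member and by -1.7 kcal/mol for the 3-chlorophenyl member between electronic energy and the zero-point-corrected energy; with its sign, as the 3-chlorophenyl member's barrier less the cyclobutyl member's, the gap reads -2.9 kcal/mol and then -3.2 kcal/mol: a move of 0.3 kcal/mol.

Over 115 counted pairs, made of 80 reactions of this class, 1.3 kcal/mol is the median size of a barrier's move and 0.3 kcal/mol that of a gap's; eight of ten gaps move by 0.4 kcal/mol or less; of the 75 pairs whose gap is called in electronic energy, the order is kept in the zero-point-corrected energy by 72, turned round by none and too close to call for 3; this pair is one of those counted.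

If a further pair of this class is in question, take the gap in electronic energy as the estimate of the gap in the zero-point-corrected energy, usually to within 0.4 kcal/mol; a barrier by itself moves by 1.3 kcal/mol in the median, at least twice as far as a gap (0.3 kcal/mol); the 0.4 kcal/mol comes from the spread of the gaps' moves and holds nothing of the error of the harmonic treatment.

The gap of this pair moves by 0.3 kcal/mol, which lies within the 0.4 kcal/mol of eight in ten; the 3-chlorophenyl member has the lower barrier in electronic energy and in the zero-point-corrected energy alike: the order holds.

How often such an estimate holds was counted on some computed cases of the class; for further cases it may hold less often.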